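Three bonds are made or broken in `COc1ccc([C:8]2=[CH:4][CH2:5]C[CH2:3]2)cc1>>COc1ccc([C:8]2=[CH:3]C[CH:5]=[CH:4]2)cc1.[H][H]`: H5-H3 forms, and H5-C5 and C3-H3 break. The reactant is a cyclopentene with one aryl substituent, a benzene ring that carries a methoxy group para to the point of attachment. The products are the aryl-substituted cyclopentadiene and dihydrogen. As drawn, from left to right, this step is a loss of dihydrogen from a five-membered ring (a 1,4-elimination across the ring). The five-membered ring of the reactant runs from C8 to C4, on to C5, through an unlabelled methylene carbon to C3, and back to C8. Its one double bond joins C4 and C8. C8 bears the aryl group and no hydrogen, and C4 bears one hydrogen. C5 and C3 are both methylene carbons, each with two hydrogens, and neither carries any substituent other than hydrogen. Their neighbours differ: C3 is bonded to the aryl-bearing C8, and C5 is bonded to C4. Both are also bonded to the unlabelled methylene carbon, which keeps its two hydrogens and changes none of its bonds as drawn. The methoxy group stands on the benzene ring, para to the bond that links that ring to C8.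

Each of the two methylene carbons gives up one hydrogen: C5 loses H5, and C3 loses H3. The new bond H5-H3 therefore joins two atoms that start on different carbons, and each of those carbons ends with one hydrogen. The drawn double bonds change their places in the same step. C4-C8 drops to a single bond, C5-C4 rises to a double bond, and C8-C3 rises to a double bond. The ring keeps its five atoms in the same sequence, so no carbon-carbon bond is lost or newly made outright. In the drawn product the two ring double bonds are linked through C4-C8, which makes a conjugated diene, and the aryl group sits on C8, a carbon of that diene. The unlabelled carbon remains the one saturated ring atom. All the species are neutral as drawn. A path leads from the saddle point down to the cyclopentene on one side and to the cyclopentadiene and dihydrogen on the other. How far along that path do the three bonds stand at the saddle point? How far a bond has come means the share that it has made of its change in Wiberg bond order between the path's two ends; energies are electronic, at B3LYP-D3(BJ)/def2-SVP, in the gas phase, counted from the minimum at the reactant end of the path. 61.1 kcal/mol up to the saddle point, +31.8 kcal/mol from end to end of the path. The saddle point in numbers: H5-H3 0.99 Å (bond order 0.49), H5-C5 1.59 Å (bond order 0.39) and C3-H3 1.56 Å (bond order 0.40). On the mean the three forming and breaking bonds have come 55% of their way at the saddle point; the 189 steps of its class computed alike show a median of 47%, eight of ten between 45% and 55%: this step lies at the upper edge of that span, within a point of its end. Up to a reaction energy of +10.5 kcal/mol, their median, these steps make up the less uphill half, with saddle points at a median of 45%; the other half at 48%: in this class the bonds have come less far at the saddle points of the less uphill steps; this step is of the more uphill half. Its class beside two others computed alike, in the order of their median reaction energies; each gives that median and the median of how far the bonds have come at the saddle points: a diimide reduction of an alkyne, 76 steps: -89.2 kcal/mol, 16%; a Wolff rearrangement, 106 steps: -23.2 kcal/mol, 40%; this step's class, 189 steps: +10.5 kcal/mol, 47%. On a next step of this step's class allow for 8 points to either side of the class's median: eight of ten or more of its steps lie within that; less far the less uphill that next step is. At the more reliable ωB97M-V/def2-TZVP the median reaction energy for the Wolff rearrangement would be about -33 kcal/mol in place of -23.2 kcal/mol.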